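The bonds to be made in `COC(=O)[C:5]#[N+:2][S-:3].FC(F)(F)Oc1ccc([C:4]#[N:6])cc1>>COC(=O)[c:5]1[n:2][s:3][c:4](-c2ccc(OC(F)(F)F)cc2)[n:6]1` are C5-N6 and S3-C4. The step drawn here, read from left to right, is a 1,3-dipolar cycloaddition of a nitrile sulfide to a cyano group. On the left stand two molecules. One is a nitrile sulfide: C5 is triple-bonded to N2, N2 is bonded to S3, and the drawing places a formal positive charge on N2 and a formal negative charge on S3. C5 bears a methoxycarbonyl group, a methyl ester joined through its carbonyl carbon. The other molecule is a benzonitrile: C4 is triple-bonded to N6, C4 bears a benzene ring, and the para position of that ring carries a trifluoromethoxy group, joined through its oxygen. N2, S3 and N6 carry no substituent. On the right stands one molecule, a thiadiazole with no formal charges. Its five-membered ring contains one sulfur atom, two nitrogen atoms and two carbon atoms. Around the ring the atoms stand in the order C5, N2, S3, C4, N6. C5-N6 is a new bond between the carbon of the nitrile sulfide and the cyano nitrogen, and S3-C4 is a new bond between the sulfur and the cyano carbon. No bond between two atoms is gone on the product side. C5-N2 and N6-C4, each drawn triple on the left, are ring bonds on the right. The energies are electronic, in the gas phase; both levels are run on one set of geometries, from B3LYP-D3(BJ)/def2-SVP; by reaction energy is meant the difference between the separate, relaxed molecules of the two sides. This step's reaction energy is -56.8 kcal/mol at M06-2X/def2-TZVP and -61.7 kcal/mol at ωB97M-V/def2-TZVP; that is a shift of -4.9 kcal/mol. Among the 68 steps counted for this class, the median shift is -5.0 kcal/mol, with eight of ten between -5.7 kcal/mol and -4.2 kcal/mol; this step is not among those counted; it lies inside that span. Given a further step of the class, the estimate of the reaction energy at ωB97M-V/def2-TZVP is the value at M06-2X/def2-TZVP less 5.0 kcal/mol, give or take 0.8 kcal/mol, as far as that span reaches from the median; what the margin covers is the shift's spread among the counted steps, not the error of either level. Applied to this step, the rule turns -56.8 kcal/mol into -61.8 kcal/mol (less 5.0 kcal/mol); the value computed at ωB97M-V/def2-TZVP is -61.7 kcal/mol; the two values lie 0.1 kcal/mol apart, inside the margin; without the median shift the two values lie 4.9 kcal/mol apart.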